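What do the drawn structures alone say? In `C[C:6]([O:1][C@H:9](OC(F)(F)F)[CH:3]=[CH2:5])=[CH2:8]` the oxygen O1 links two pieces. On one side stands C6, which bears a methyl group and is double-bonded to the methylene end C8. On the other side stands C9, which bears a trifluoromethoxy group and is joined to C3, itself double-bonded to the methylene end C5. To reach `C[C:6](=[O:1])[CH2:8][CH2:5]/[CH:3]=[CH:9]\OC(F)(F)F`, the O1-C9 bond breaks and the C8-C5 bond forms. C6-O1 rises to a double bond, and so does C9-C3. C8-C6 drops to a single bond, and C3-C5 does likewise. At the saddle point the reacting atoms form a ring of six atoms, a chair.

How high would one put the climb without a calculation? The forecaster reasoned that the methyl group on C6 should help the transition state slightly. It reasoned that the oxygen substituent on C9 should help through its lone pair, and that the fluorines would weaken this help. The forecaster thought that the trifluoromethoxy group would have to stand pseudoaxial in the chair, at some cost. On balance it expected a barrier somewhat below that of the unsubstituted parent. For the reaction energy, the forecaster argued that trading a carbon-oxygen single bond and a carbon-carbon double bond for a carbon-carbon single bond and a carbonyl should release much energy. It expected the link of the new alkene to the trifluoromethoxy oxygen to add a bit.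

Before any energy, what has to be fixed is the convention: the level is ωB97M-V/def2-TZVP//B3LYP-D3(BJ)/def2-SVP in the gas phase and the energies are given in electronic energy, unless something else is named; a barrier is counted from the reactant at its lowest located minimum. With that settled, the calculation finds a barrier of 34.4 kcal/mol in electronic energy above the reactant at its lowest located minimum at ωB97M-V/def2-TZVP//B3LYP-D3(BJ)/def2-SVP in the gas phase. On the height of the climb, the blind forecast of 27.0 kcal/mol for the barrier in electronic energy above the reactant at its lowest located minimum at ωB97M-V/def2-TZVP//B3LYP-D3(BJ)/def2-SVP in the gas phase was 7.4 kcal/mol too low. Across the whole step stands a reaction energy in electronic energy between the separate, relaxed molecules of the two sides at ωB97M-V/def2-TZVP//B3LYP-D3(BJ)/def2-SVP in the gas phase that comes to -18.4 kcal/mol. The blind forecast of -19.0 kcal/mol for the reaction energy in electronic energy between the separate, relaxed molecules of the two sides at ωB97M-V/def2-TZVP//B3LYP-D3(BJ)/def2-SVP in the gas phase was 0.6 kcal/mol too low, which counts as a hit.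

From where is the count taken? Followed back from the saddle point, the path gives another starting point, with a barrier of 32.3 kcal/mol in electronic energy above the minimum at the reactant end of the path at ωB97M-V/def2-TZVP//B3LYP-D3(BJ)/def2-SVP in the gas phase.

What does the choice of level do on the same geometries? Side by side, the barrier in electronic energy above the reactant at its lowest located minimum in the gas phase, always with the saddle point and the minima on both sides as optimised at B3LYP-D3(BJ)/def2-SVP, comes to 28.5 kcal/mol at B3LYP-D3(BJ)/def2-SVP, 33.7 kcal/mol at M06-2X/6-311+G(d,p), 34.6 kcal/mol at M06-2X/def2-TZVP and 34.4 kcal/mol at ωB97M-V/def2-TZVP. As a shift, set against B3LYP-D3(BJ)/def2-SVP, M06-2X/6-311+G(d,p)//B3LYP-D3(BJ)/def2-SVP raises the barrier, counted from the reactant at its lowest located minimum, by 5.3 kcal/mol, both in electronic energy in the gas phase. Likewise, set against B3LYP-D3(BJ)/def2-SVP, M06-2X/def2-TZVP//B3LYP-D3(BJ)/def2-SVP raises the barrier, counted from the reactant at its lowest located minimum, by 6.1 kcal/mol, both in electronic energy in the gas phase.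

And a surrounding medium? For toluene, going from the gas phase to the SMD (solvation model based on density) continuum model of toluene at B3LYP-D3(BJ)/def2-SVP, in electronic energy, moves the barrier, counted from the reactant at its lowest located minimum, by 0.5 kcal/mol, which counts as about the same. For acetonitrile, going from the gas phase to the SMD (solvation model based on density) continuum model of acetonitrile at B3LYP-D3(BJ)/def2-SVP, in electronic energy, moves the barrier, counted from the reactant at its lowest located minimum, by 0.5 kcal/mol, which counts as about the same.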